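`COc1ccc([C:1]#[C:7][CH2:3][O:8][C:2](C)=[CH2:5])cc1`

On the alkyne carbon C1 of `[CH2:5]=[C:2](C)[O:8][CH2:3][C:7]#[C:1]c1ccc(OC)cc1` sits a para-methoxyphenyl group. The other alkyne carbon, C7, carries the methylene C3, and C3 is bonded to O8. O8 is joined to C2, which bears a methyl group and the terminal methylene C5. As drawn, the change is `COc1ccc([C:1]#[C:7][CH2:3][O:8][C:2](C)=[CH2:5])cc1>>COc1ccc([C:1]([CH2:5][C:2](C)=[O:8])=[C:7]=[CH2:3])cc1`.

As drawn, from left to right, this step is a propargyl Claisen-type [3,3]-sigmatropic rearrangement to an allene.

What must change? C5-C1 forms and O8-C3 breaks. In the same step C2-O8 rises to a double bond, C3-C7 rises to a double bond, C1-C7 drops from a triple to a double bond and C5-C2 drops to a single bond. At the transition state the reacting atoms form a ring of six atoms. None of this gives a height, so what could be argued from the structures alone?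

The forecaster expected the alkyne to bend at C1 and C7 on the way to the allene, and it reasoned that this bending should add to the barrier. The forecaster argued that the para-methoxyphenyl group and the methyl group should ease the climb again. The forecaster reasoned that the new carbonyl double bond should make the step clearly exothermic, but it thought that the allene would trim the gain.

Before any figure can be trusted, its terms must be fixed: here the level is ωB97M-V/def2-TZVP//B3LYP-D3(BJ)/def2-SVP in the gas phase, energies are told in electronic energy and a barrier is measured from the reactant at its lowest located minimum, save where something else is named. How high, then, is the saddle point? The calculation arrives at a barrier of 33.1 kcal/mol at ωB97M-V/def2-TZVP//B3LYP-D3(BJ)/def2-SVP in the gas phase, in electronic energy, above the reactant at its lowest located minimum.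

The blind forecast of 29.0 kcal/mol for the barrier in electronic energy above the reactant at its lowest located minimum at ωB97M-V/def2-TZVP//B3LYP-D3(BJ)/def2-SVP in the gas phase lies 4.1 kcal/mol under the calculated value.

Is a bare electronic figure the one to quote? Adding the vibrational zero point brings a barrier of 31.2 kcal/mol at ωB97M-V/def2-TZVP//B3LYP-D3(BJ)/def2-SVP in the gas phase, in electronic energy with zero-point energy, above the reactant at its lowest located minimum. Enthalpy comes to a barrier of 30.9 kcal/mol at ωB97M-V/def2-TZVP//B3LYP-D3(BJ)/def2-SVP in the gas phase, in enthalpy, above the reactant at its lowest located minimum.

The free energy of activation is the difference in Gibbs free energy between the saddle point and the starting minimum, the quantity that enters a rate constant. The harmonic treatment yields a barrier of 32.6 kcal/mol at ωB97M-V/def2-TZVP//B3LYP-D3(BJ)/def2-SVP in the gas phase, in free energy (harmonic, 1 atm), above the reactant at its lowest located minimum. Handling the low modes differently yields a barrier of 31.9 kcal/mol at ωB97M-V/def2-TZVP//B3LYP-D3(BJ)/def2-SVP in the gas phase, in free energy (low modes after Grimme, 1 atm), above the reactant at its lowest located minimum. And the standard state? The other choice brings a barrier of 32.6 kcal/mol at ωB97M-V/def2-TZVP//B3LYP-D3(BJ)/def2-SVP in the gas phase, in free energy (harmonic, 1 M), above the reactant at its lowest located minimum and a barrier of 31.9 kcal/mol at ωB97M-V/def2-TZVP//B3LYP-D3(BJ)/def2-SVP in the gas phase, in free energy (low modes after Grimme, 1 M), above the reactant at its lowest located minimum.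

One question remains on the barrier: where does the count begin? The path has a starting point of its own, and that minimum carries a barrier of 30.2 kcal/mol at ωB97M-V/def2-TZVP//B3LYP-D3(BJ)/def2-SVP in the gas phase, in electronic energy, above the minimum at the reactant end of the path.

Where does the step lead? The path ends with a -23.8 kcal/mol reaction energy at ωB97M-V/def2-TZVP//B3LYP-D3(BJ)/def2-SVP in the gas phase, in electronic energy, between the minima at the two ends of the path. The cheaper level shows a -24.0 kcal/mol reaction energy at B3LYP-D3(BJ)/def2-SVP in the gas phase, in electronic energy, between the minima at the two ends of the path. The step has a -23.3 kcal/mol reaction energy at ωB97M-V/def2-TZVP//B3LYP-D3(BJ)/def2-SVP in the gas phase, in electronic energy, between the reactant and the product, each at its lowest located minimum.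

The blind forecast of -17.0 kcal/mol for the reaction energy in electronic energy between the reactant and the product, each at its lowest located minimum at ωB97M-V/def2-TZVP//B3LYP-D3(BJ)/def2-SVP in the gas phase lies 6.3 kcal/mol over the calculated value.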